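What happens in the step `[H]/N=[C:6](/C)[CH2:1]/[N:9]=[CH:2]/O>>[H]/N=[C:6](/C)[N:9]1[CH:2](O)[CH2:1]1`, and how is its barrier corrected? The bonds change in a ring of four reacting atoms at the saddle point: C1, C2, N9 and C6. A class here gathers steps in which the same bonds change; in this step a carbon-carbon bond forms, a carbon-nitrogen bond forms, a carbon-carbon bond breaks and a carbon-nitrogen double bond becomes a single bond; its fellow members are steps that start from one molecule, from a public data set, recomputed here. The sorting looks at the changing bonds and at which of them share an atom, at nothing beyond in the molecule; the members hold up to 10 non-hydrogen atoms. The reactant is an open chain. C6 carries a methyl group and a double bond to a nitrogen that bears one hydrogen, and a single bond joins it to the methylene carbon C1. C1 is also joined to N9, and N9 is double-bonded to C2, a carbon that bears one hydrogen and a hydroxyl group. Four bonds take part. C1-C2 forms between the methylene carbon and the hydroxyl-bearing carbon. C6-N9 forms between the methyl-bearing carbon and the chain nitrogen. C1-C6 breaks. C2-N9 drops to a single bond. The product holds a new three-membered ring of C1, C2 and N9. In it C2 bears the hydroxyl group and one hydrogen, C1 bears two hydrogens, and N9 bears C6 outside the ring. The two barriers told here count from the minimum at the reactant end of the path; in this class one molecule passes through the saddle point; all at B3LYP-D3(BJ)/def2-SVP in the gas phase, the geometries and harmonic frequencies too. The energy that vibrations keep at absolute zero, the zero-point energy, differs between starting point and saddle point: that difference is added to the electronic barrier. -2.6 kcal/mol: that is the correction of this step, whose barrier is 96.4 kcal/mol in electronic energy and 93.8 kcal/mol with zero-point energy. Among 99 steps of this class the correction runs from -3.3 kcal/mol to -1.5 kcal/mol in four cases of five, with -2.4 kcal/mol as its median; the step told here lies inside that range. On a further step of the class take 2.4 kcal/mol off the electronic barrier and keep a margin of 0.9 kcal/mol: that held in at least four of five counted steps. The rule's answer for this step is 94.0 kcal/mol, the calculated barrier 93.8 kcal/mol; they part by 0.2 kcal/mol: inside the margin.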